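How high is the barrier for this step? I want an estimate before anything else, and I begin with the drawing. `[CoH:3]<-1(<-[P:4](C)(c2ccccc2)C)(<-[C-]#[O+])(<-[C-]#[O+])<-[CH2:2]=[CH:5]1C[C@@H](Nc1cccc2ccccc21)c1cc2ccccc2o1>>[Co:3](<-[C-]#[O+])([C@H:5](C[C@@H](Nc1c2c(cccc2)ccc1)c1cc2c(o1)cccc2)[CH3:2])(<-[P:4](C)(C)c1ccccc1)<-[C-]#[O+]`. An arrow in the drawing marks a ligand atom that lends electrons to the metal, and arrows from neighbouring carbons stand for one side-on hold. I look at the metal first. In the starting complex Co3 bears dimethylphenylphosphine and two carbon monoxide ligands. Co3 also holds H3 directly, and it grips the alkene C2-C5 side-on. C2 is the bare methylene end of that alkene. C5 carries a side chain, and the chain ends at a stereocentre bearing a naphthylamino group and a benzofuranyl group. I set that tail aside for now. What happens here is a hydride shift from cobalt to the end carbon of a bound alkene. On the product side I find C5 on Co3 by a single bond, and C2 is now a methyl group that contains H3. C2-H3 forms while Co3-H3 and Co3-C2 turn into an agostic contact.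

The drawing leaves some things open, and I ask them one at a time. Does H3 let go of the metal at the end? Though it is not drawn, at the end H3 and C2 are still held by Co3, an agostic contact. How does the alkene lie at the start? At the start the alkene lies across the line from Co3 to H3, so its turn is part of the climb. What happens to the phosphine on the metal? On Co3, P4 starts opposite H3, and at the end it stands beside H3. Which spin state do I take? All three points were calculated as singlets. What else was tried? Forms with the ligands rearranged were not computed. No other reactive group of the molecule was tried. Behind both energies and geometries stands the neural network potential OrbMol v2; OrbMol v2 approximates ωB97M-V/def2-TZVPD, and a small network taught at this level on like steps corrected geometries and energies alike.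

I walk the three points now, starting with the atom in motion. Co3-H3 measures 1.49 Å at the transition state, against 1.46 Å in the first minimum and 1.76 Å in the second minimum. At the transition state C2-H3 is 1.62 Å, in the second minimum 1.16 Å. Next I check the end carbon on the metal. In the first minimum Co3-C2 is 2.06 Å, at the transition state 2.10 Å, in the second minimum 2.21 Å. The alkene carbons come after that. C5-C2 is 1.40 Å in the first minimum, 1.40 Å at the transition state and 1.50 Å in the second minimum. At the saddle point Co3-C5 is 2.07 Å, in the second minimum 1.95 Å. I glance at the phosphine too. Co3-P4 is 2.23 Å in the first minimum, 2.18 Å at the transition state and 2.21 Å in the second minimum. The angles complete my picture of the saddle. At the saddle point the angle C5-Co3-H3 comes to 88°, and the angle Co3-H3-C2 measures 85° in the transition state.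

Last come the energies. Gas-phase electronic energy is meant, counted from the first minimum. I read a climb of 9.4 kcal/mol to the saddle point. The barrier belongs to one initial conformer. The second minimum sits 1.6 kcal/mol above the first, which leaves 7.8 kcal/mol for the reverse step. I add one last note to my estimate. Zero-point energy is left out of the electronic energies, and a hydrogen moves in this step.

Which carbon ends on cobalt was set by the drawing and not found by the calculation.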